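`Br[C:8]([CH:2]=[C:9]=[O:4])=[O:1].[CH2:3]=[O:10]>>Br[C:8]1=[CH:2][C:9](=[O:4])[O:10][CH2:3][O:1]1`

`FC(F)(F)c1ccc([C:8]([CH:2]=[C:9]=[O:4])=[O:1])cc1.[CH2:3]=[O:10]>>FC(F)(F)c1ccc([C:8]2=[CH:2][C:9](=[O:4])[O:10][CH2:3][O:1]2)cc1`

The two reactions drawn here belong to one class: read from left to right, each is a [4+2] cycloaddition of an alpha-oxoketene with a carbonyl compound to a 1,3-dioxin-4-one.

A single change separates the two drawings: the bromo member carries a bromine atom on C8, and the 4-(trifluoromethyl)phenyl member carries a benzene ring at that position, bonded to C8 through one ring carbon and bearing a trifluoromethyl group at the para position. In each member the alpha-oxoketene is a chain of three carbons: C8 is a carbonyl carbon double-bonded to O1, C2 bears one hydrogen, and C9 is the ketene carbon, double-bonded to both C2 and O4. The partner in both members is formaldehyde, with C3 double-bonded to O10. Two bonds form: O1-C3 and C9-O10. No bond breaks outright. O1-C8 drops to a single bond. C2-C9 drops to a single bond. C3-O10 drops to a single bond. C8-C2 rises to a double bond. The changed group stands on C8, an atom at which neither new bond ends; C8 is bonded to O1, which gains the new bond to C3. Each product is a six-membered ring holding two oxygen atoms. In it C3 is a methylene carbon between O1 and O10, C9 keeps its double bond to O4, and C8 keeps the changed group and is double-bonded to C2.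

At 1.0 kcal/mol or less a gap counts as too close to call; the geometries come from B3LYP-D3(BJ)/def2-SVP for both levels; the barriers are given in electronic energy, in the gas phase; a barrier means, for both members, the height above the separated molecules. At M06-2X/def2-TZVP the calculation gives 6.1 kcal/mol for the bromo member and 3.8 kcal/mol for the 4-(trifluoromethyl)phenyl member; the 4-(trifluoromethyl)phenyl member's is the lower by 2.3 kcal/mol. At ωB97M-V/def2-TZVP the barrier is 5.3 kcal/mol for the bromo member and 2.9 kcal/mol for the 4-(trifluoromethyl)phenyl member: the two lie 2.4 kcal/mol apart, and the 4-(trifluoromethyl)phenyl member has the lower barrier. The change from M06-2X/def2-TZVP to ωB97M-V/def2-TZVP moves the bromo member's barrier by -0.8 kcal/mol and the 4-(trifluoromethyl)phenyl member's by -0.9 kcal/mol: the gap (the 4-(trifluoromethyl)phenyl member's barrier less the bromo member's) goes from -2.3 kcal/mol to -2.4 kcal/mol and so moves by 0.1 kcal/mol. Among 628 counted pairs that 377 reactions of the class form, the median size of a barrier's move is 1.3 kcal/mol, that of a gap's move 0.3 kcal/mol; 0.6 kcal/mol or less is the move of eight gaps in ten; among the 302 pairs with a called gap at M06-2X/def2-TZVP the order is the same at ωB97M-V/def2-TZVP for 245, the other way round for none and too close to call for 57; the count takes in this pair too. When a further pair of the class is taken up, carry the gap over from M06-2X/def2-TZVP to ωB97M-V/def2-TZVP unchanged and allow 0.6 kcal/mol, which covers eight cases of ten; against a gap's 0.3 kcal/mol, a barrier's own median move is 1.3 kcal/mol: twice as much or more; these numbers leave aside how near either level comes to the truth. With 0.1 kcal/mol, the move of this pair's gap lies within the allowance of 0.6 kcal/mol; and the order stands: the lower barrier is the 4-(trifluoromethyl)phenyl member's at M06-2X/def2-TZVP and at ωB97M-V/def2-TZVP.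

How often such an estimate holds was counted on some computed cases of the class; for further cases it may hold less often.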